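`C[N:2]=[CH2:8].[NH2:6][NH2:1]`

Let me list the bonds. C8-H6 forms. N2-H1 forms. H6-N6 breaks. H1-N1 breaks. That makes four bonds to hydrogen, two made and two lost.

Now the molecules. One partner is `C[N:2]=[CH2:8]`, with a double bond drawn between N2 and C8 and a methyl group on N2. The other partner is `[NH2:6][NH2:1]`, with N1 and N6 joined by a single bond and each nitrogen carrying hydrogens. H1 sits on N1. H6 sits on N6. The products are `C[NH:2][CH3:8]` and `[H]/[N:6]=[N:1]\[H]`.

I trace the two hydrogens. H1 goes from N1 to N2. H6 goes from N6 to C8. The double bond C8-N2 drops to a single bond. The bond N1-N6 rises to a double bond. I count the atoms that take part: N2, H1, N1, N6, H6, C8. Six atoms, and they close a ring at the transition state.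

What is open? Where on the path does the transition state lie? How far has each of the four bonds to hydrogen come there? Does the path have an intermediate stop, or does it run through in one go? How high is the barrier?

I fix my terms before I read anything: by bond order is meant the Wiberg bond order in the IAO basis, by charge the IAO charge. For the energies, what follows is electronic energy at B3LYP-D3(BJ)/def2-SVP in the gas phase wherever nothing else is named, with each barrier counted from the complex of the two partners.

I start at the reactant end and look at how the two hydrogens stand between their old and new partners. The calculation gives that at 1% of the stretch of the path in which the bonds change the electronic energy at B3LYP-D3(BJ)/def2-SVP in the gas phase is 12.7 kcal/mol above the complex of the two partners, with C8-H6 at 2.11 Å (bond order 0.03), N2-H1 at 1.74 Å (0.10), H6-N6 at 1.02 Å (0.90), H1-N1 at 1.03 Å (0.82).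

Next I want the top. According to the calculation, the transition state comes at 52% of the stretch of the path in which the bonds change. I look at the same four bonds there, and the calculation finds that at 52% of the stretch of the path in which the bonds change the electronic energy at B3LYP-D3(BJ)/def2-SVP in the gas phase is 35.1 kcal/mol above the complex of the two partners, with C8-H6 at 1.54 Å (bond order 0.29), N2-H1 at 1.13 Å (0.62), H6-N6 at 1.16 Å (0.63), H1-N1 at 1.47 Å (0.29).

Which of the two transfers has come further at this point? I take the H1 side and the H6 side as pairs. The calculation says that N2-H1 is further along than C8-H6 at the transition state, and at the transition state, H6-N6 is less advanced than H1-N1. Within the H1 transfer itself, H1-N1 and N2-H1 are about equally far along at the transition state.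

How does that place the saddle point as a whole? By the calculation, judged by how far the bond changes have come, the transition state is central.

Where does each hydrogen pass its midpoint? For H1 the calculation gives that N2-H1 reaches half of its change at 44% of the stretch of the path in which the bonds change, and H1-N1 reaches half of its change at 44% of that stretch. For H6 it gives that C8-H6 reaches half of its change at 59% of that stretch, and H6-N6 reaches half of its change at 59% of that stretch.

Is there a stop between the two transfers? In the calculation, the path has a single stage.

Now I go past the top and check the hydrogens on the product side. The calculation finds that at 75% of the stretch of the path in which the bonds change the electronic energy at B3LYP-D3(BJ)/def2-SVP in the gas phase is 20.9 kcal/mol above the complex of the two partners, with C8-H6 at 1.13 Å (bond order 0.79), N2-H1 at 1.03 Å (0.81), H6-N6 at 1.60 Å (0.15), H1-N1 at 1.72 Å (0.10).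

The height remains. The calculation gives a barrier of 35.1 kcal/mol in electronic energy above the complex of the two partners at B3LYP-D3(BJ)/def2-SVP in the gas phase. Beside it the calculation puts a barrier of 47.2 kcal/mol in electronic energy above the complex of the two partners at ωB97M-V/def2-TZVP//B3LYP-D3(BJ)/def2-SVP in the gas phase.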